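`C[C:1]#[N+:8][CH2-:9].C[C:4]#[C:3]C1CCCC1`

A methyl group sits on C1 of the nitrile ylide `C[C:1]#[N+:8][CH2-:9]`, and C1 is triple-bonded to N8, which carries the formal positive charge; N8 is bonded to C9, a methylene end that carries the formal negative charge. The alkyne `C[C:4]#[C:3]C1CCCC1` has a methyl group on C4 and a cyclopentyl ring on C3. The reaction as drawn is `C[C:1]#[N+:8][CH2-:9].C[C:4]#[C:3]C1CCCC1>>C[C:1]1=[N:8][CH2:9][C:3](C2CCCC2)=[C:4]1C`. The step drawn here, read from left to right, is a 1,3-dipolar cycloaddition of a nitrile ylide to an alkyne. Both ends of the ylide, C1 and C9, bond to the alkyne carbons. C1-C4 forms between the two methyl-bearing carbons, and C9-C3 forms between the methylene end and the carbon bearing the cyclopentyl ring. C4-C3 drops to a double bond, and the carbon-nitrogen triple bond at C1 becomes a double bond. The new ring in `C[C:1]1=[N:8][CH2:9][C:3](C2CCCC2)=[C:4]1C` has five atoms, one of them nitrogen. The formal charges of the ylide are gone: N8 is neutral, and C9 is now a ring methylene. On geometries from B3LYP-D3(BJ)/def2-SVP throughout: electronic energies in the gas phase, with barriers from the complex of the two partners. This step's barrier is 15.6 kcal/mol at B3LYP/def2-SVP and 12.7 kcal/mol at B3LYP-D3(BJ)/def2-SVP: it moves by -2.9 kcal/mol. The class's own record, 42 steps computed alike: a median move of -1.7 kcal/mol, eight of ten from -2.8 kcal/mol to -0.5 kcal/mol: this step lies under the lower end of that span. An estimate for a next step of the class computed alike: its barrier at B3LYP/def2-SVP and the class's median on top, 1.2 kcal/mol either way, for the barrier at B3LYP-D3(BJ)/def2-SVP; eight of ten or more of the counted steps bear that out. This step's own two misses: 2.9 kcal/mol with nothing added, 1.2 kcal/mol with the median added (13.9 kcal/mol against 12.7 kcal/mol); the second is within the allowance; the allowance is the longer of the span's two sides from the median, so a step beyond the end nearer the median can still lie within the allowance. The 42 steps counted include this step.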